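`C=CC[N:9]=[N+:5]=[N-:3].C/[CH:1]=[CH:6]\[N+](=O)[O-]`

Let us keep our eyes on one position, the group on N9, and on the four groups tried there: allyl, isopropyl, ethyl and methoxymethyl. Everything else on the board stays as drawn. We write out the allyl member with its labels: `C=CC[N:9]=[N+:5]=[N-:3].C/[CH:1]=[CH:6]\[N+](=O)[O-]>>C=CC[N:9]1[N:5]=[N:3][C@@H:6]([N+](=O)[O-])[C@H:1]1C`. Two molecules come in, the azide `C=CC[N:9]=[N+:5]=[N-:3]` and the alkene `C/[CH:1]=[CH:6]\[N+](=O)[O-]`. The azide offers a chain of three nitrogens, N9, N5 and N3, and the alkene offers C1 and C6. C1 carries the methyl group and C6 carries the nitro group.

What must change? Two bonds form in every member, N9-C1 and N3-C6. The C1-C6 double bond drops to a single bond, and so does the N9-N5 double bond. N5 takes up no new bond and stays between N9 and N3. In the drawn azide, N5 carries a formal plus and N3 a formal minus, and in the product both of these formal charges are gone. The product of the allyl member is `C=CC[N:9]1[N:5]=[N:3][C@@H:6]([N+](=O)[O-])[C@H:1]1C`, with a ring of five atoms: N9, N5, N3, C6 and C1. The alkene partner is the same molecule throughout, and the other three azides are `CC(C)N=[N+]=[N-]`, `CCN=[N+]=[N-]` and `COCN=[N+]=[N-]`.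

Now, where does the variation sit relative to the reacting atoms? The group is bonded directly to N9, one of the two atoms of the azide that take up a new bond. N3, the other one, stands at the opposite end of the chain, two bonds from N9. N9 has two neighbours in the drawn azide, N5 and the carbon of the group, and it has three in the product, with C1 added.

Let us sort the groups by that carbon on N9. In the allyl, ethyl and methoxymethyl members it is a methylene carbon. In the isopropyl member it carries two methyl groups and one hydrogen. Beyond the methylene, the three part ways. The ethyl group ends in a methyl group, the allyl group goes on into a carbon-carbon double bond that the product still carries as drawn, and the methoxymethyl group goes on to an oxygen and a methyl group.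

So two questions are open on the board. How high is the barrier in each member, and does our drawn sorting show up in those barriers? To talk about energies we fix our terms: the level is ωB97M-V/def2-TZVP//B3LYP-D3(BJ)/def2-SVP in the gas phase and the energies are given in electronic energy, unless something else is named; a barrier is counted from the separated molecules. In rising order of the barrier in electronic energy above the separated molecules at ωB97M-V/def2-TZVP//B3LYP-D3(BJ)/def2-SVP in the gas phase: the allyl member, 16.3 kcal/mol, and the ethyl member, 16.5 kcal/mol, and the isopropyl member, 16.6 kcal/mol, and the methoxymethyl member, 16.8 kcal/mol, about the same. Across the series we have a range of 0.5 kcal/mol between the lowest and the highest value of the barrier in electronic energy above the separated molecules at ωB97M-V/def2-TZVP//B3LYP-D3(BJ)/def2-SVP in the gas phase in the series.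

Which other quantity changes from member to member along with the barrier? We take one quantity at a time, and the whole reaction comes up for inspection ahead of the saddle point. What does the ring closure give from the separate molecules to the product? We open the column with a reaction energy for the allyl member of -30.7 kcal/mol in electronic energy between the separate, relaxed molecules of the two sides at ωB97M-V/def2-TZVP//B3LYP-D3(BJ)/def2-SVP in the gas phase. Beside it we write a reaction energy for the isopropyl member of -30.0 kcal/mol in electronic energy between the separate, relaxed molecules of the two sides at ωB97M-V/def2-TZVP//B3LYP-D3(BJ)/def2-SVP in the gas phase. Next comes a reaction energy for the ethyl member of -30.8 kcal/mol in electronic energy between the separate, relaxed molecules of the two sides at ωB97M-V/def2-TZVP//B3LYP-D3(BJ)/def2-SVP in the gas phase. The fourth entry is a reaction energy for the methoxymethyl member of -31.6 kcal/mol in electronic energy between the separate, relaxed molecules of the two sides at ωB97M-V/def2-TZVP//B3LYP-D3(BJ)/def2-SVP in the gas phase.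

Now we go to the saddle point itself, and for that we need our bonding terms: the bond orders are of Wiberg's kind, in the IAO basis and the charges are IAO charges, at B3LYP-D3(BJ)/def2-SVP. Where on the path does the saddle point stand? The transition state is early in all four members.

How far has the new bond at N9, the atom that bears the group, come in each member? In the calculation, N9-C1 has covered 40% of the way to its product bond order at the transition state of the allyl member, and N9-C1 has covered 41% of the way to its product bond order at the transition state of the isopropyl member. On the next line of the board, N9-C1 has covered 41% of the way to its product bond order at the transition state of the ethyl member, and N9-C1 has covered 39% of the way to its product bond order at the transition state of the methoxymethyl member.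

And the new bond at the other end of the chain? Here N3-C6 has covered 31% of the way to its product bond order at the transition state of the allyl member, and N3-C6 has covered 33% of the way to its product bond order at the transition state of the isopropyl member. We add that N3-C6 has covered 32% of the way to its product bond order at the transition state of the ethyl member, and N3-C6 has covered 30% of the way to its product bond order at the transition state of the methoxymethyl member.

What distance goes with that second bond? The optimised structures have N3-C6 measuring 2.20 Å at the transition state of the allyl member and N3-C6 measuring 2.18 Å at the transition state of the isopropyl member. Alongside those we place N3-C6 measuring 2.19 Å at the transition state of the ethyl member and N3-C6 measuring 2.21 Å at the transition state of the methoxymethyl member.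

One quantity remains, the charge, and we ask it of the atom that bears the group. What does N9 carry in each saddle point? We find a charge of -0.18 e on N9 at the transition state of the allyl member and a charge of -0.19 e on N9 at the transition state of the isopropyl member. The remaining two groups give a charge of -0.18 e on N9 at the transition state of the ethyl member and a charge of -0.21 e on N9 at the transition state of the methoxymethyl member.

Finally we cross to the alkene partner, which is drawn alike in all four members. What does C6, the carbon with the nitro group, carry? We write down a charge of -0.15 e on C6 at the transition state of the allyl member and a charge of -0.14 e on C6 at the transition state of the isopropyl member. Beneath them go a charge of -0.14 e on C6 at the transition state of the ethyl member and a charge of -0.14 e on C6 at the transition state of the methoxymethyl member.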